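`CCOC(=O)C(C)(C)[C:5]#[CH:4].C[S:9][OH:1]>>CCOC(=O)C(C)(C)[C:5](=[CH2:4])[S@:9](C)=[O:1]`

`CC(C)(c1cccc(Cl)c1)[C:5]#[CH:4].C[S:9][OH:1]>>CC(C)(c1cccc(Cl)c1)[C:5](=[CH2:4])[S@@:9](C)=[O:1]`

The two reactions shown share their class: either one, taken from left to right as drawn, is a syn addition of a sulfenic acid to an alkyne over five centres, giving the vinyl sulfoxide.

Common to both reactions is the sulfenic acid on the left-hand side: sulfur S9 carries a methyl group and the oxygen O1, and O1 carries the hydrogen H1. Also common is the alkyne unit, in which the terminal carbon C4 is joined by a triple bond to C5, and C5 is attached to a quaternary carbon bearing two methyl groups. In the ethoxycarbonyl member, the fourth substituent on that quaternary carbon is the ethoxycarbonyl group; in the 3-chlorophenyl member, it is the 3-chlorophenyl group. The right-hand side of each reaction holds one molecule, the vinyl sulfoxide. Its new bonds are two: C4-H1 forms, making C4 a methylene end, and C5-S9 forms, placing the sulfoxide sulfur on the internal alkene carbon. O1-H1 breaks. C4-C5 is drawn as a triple bond on the left-hand side and as a double bond on the right-hand side, while the sulfur-oxygen bond is drawn as single on the left-hand side and double on the right-hand side. The group that differs between the members sits not on an atom whose bonds change but on a neighbour of one: on each side of both reactions, the quaternary carbon stands between it and C5.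

The reaction energies compared come from the single level B3LYP-D3(BJ)/def2-SVP, for the gas phase; a reaction energy is, for both members, the difference between the separate, relaxed molecules of the two sides, left-hand side subtracted from right-hand side; lower means further towards the negative; at 1.0 kcal/mol or less apart, two reaction energies are too close to call; neither kind of energy has structures of its own: structures and harmonic frequencies are those of B3LYP-D3(BJ)/def2-SVP; in the free energies the temperature is 298.15 K and each molecule is an ideal gas at 1 atm; two molecules end as one in both reactions: translation and rotation are given up for vibration, a loss of entropy that the free energy counts and the electronic energy does not.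

Taken in electronic energy, the reaction energy is -29.8 kcal/mol in the ethoxycarbonyl member's case and -27.6 kcal/mol in the 3-chlorophenyl member's: a difference of 2.2 kcal/mol, and the ethoxycarbonyl member lies lower.

The ethoxycarbonyl member has a reaction energy of -12.8 kcal/mol in free energy, the 3-chlorophenyl member one of -10.7 kcal/mol; the ethoxycarbonyl member's reaction energy is the lower of the two, by 2.1 kcal/mol.

Subtracting the ethoxycarbonyl member's reaction energy from the 3-chlorophenyl member's gives the energy of a formal exchange: the 3-chlorophenyl member's reaction forwards, the ethoxycarbonyl member's backwards.

The ethoxycarbonyl member's reaction energy shifts by +17.0 kcal/mol between electronic energy and free energy; the 3-chlorophenyl member's shifts by +16.9 kcal/mol; that takes the difference from +2.2 kcal/mol to +2.1 kcal/mol: a change of 0.1 kcal/mol.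

For this class the count runs over 279 pairs, which draw on 200 reactions: a reaction energy shifts by 14.5 kcal/mol in the median, a difference by 0.4 kcal/mol (sizes only); eight in ten differences change by 0.7 kcal/mol at most; a lower member is named in electronic energy in 191 pairs; in free energy that member stays lower in 178, gives way in none, and the call is too close in 13; the pairs counted for the class include this pair.

In the case of one more pair from this class, estimate the difference in free energy by the one in electronic energy; eight times out of ten the two lie within 0.7 kcal/mol; the ranking is kept in 178 of 191 ranked pairs; single reaction energies are shifted at least twice as much, 14.5 kcal/mol against 0.4 kcal/mol in the median; whether the harmonic treatment is right in itself, these counts do not say.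

For this pair the rule is off by 0.1 kcal/mol, a miss within the 0.7 kcal/mol that covers eight pairs in ten; the ranking is the same both times: the ethoxycarbonyl member lies lower in electronic energy and in free energy.

How often such an estimate holds was counted on some computed cases of the class; for further cases it may hold less often.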